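`N#Cc1cc[c:4]([C:9](=O)[N:7]=[N+:8]=[N-:2])cc1>>N#Cc1cc[c:4]([N:7]=[C:9]=O)cc1.[N:8]#[N:2]`

`O=[C:9]([N:7]=[N+:8]=[N-:2])[c:4]1ccccc1Cl>>[N:2]#[N:8].O=[C:9]=[N:7][c:4]1ccccc1Cl`

As drawn, from left to right, either reaction is a Curtius rearrangement.

The single change between the two structures is the group on the benzene ring: a cyano group in the 4-cyanophenyl member, a chlorine atom in the 2-chlorophenyl member. Each starting molecule is an acyl azide. Its ring carbon C4 carries the carbonyl carbon C9, and C9 bears an oxygen atom and the azide chain of N7, N8 and N2, joined through N7. The bond changes are the same in both reactions. C4-C9 breaks, C4-N7 forms and N7-N8 breaks, so the ring passes from carbon to nitrogen. C9-N7 rises to a double bond, and N8-N2 rises to a triple bond. The changed group stands on a ring carbon that is itself a spectator. In the 2-chlorophenyl member, the chlorine atom stands on the ring carbon next to C4. In the 4-cyanophenyl member, the cyano group stands on the ring carbon opposite C4, three ring bonds away. N8 and N2 leave as dinitrogen. The other product is an aryl isocyanate, with N7 bonded to C4 and C9, and with C9 still bonded to its oxygen atom.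

Each structure is the one optimised at B3LYP-D3(BJ)/def2-SVP, whatever the level of its energy; which barrier is the lower is said only for gaps over 1.0 kcal/mol; a barrier means, for both members, the height above the reactant at its lowest located minimum; electronic energy and the gas phase apply to every barrier here.

The 4-cyanophenyl member comes to a barrier of 40.6 kcal/mol at B3LYP/def2-SVP, the 2-chlorophenyl member to one of 36.0 kcal/mol, a gap of 4.6 kcal/mol with the 2-chlorophenyl member as the lower.

At B3LYP-D3(BJ)/def2-SVP, the 4-cyanophenyl member has a barrier of 41.0 kcal/mol and the 2-chlorophenyl member one of 36.3 kcal/mol: the 2-chlorophenyl member has the lower barrier, by 4.7 kcal/mol.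

Set against B3LYP/def2-SVP, B3LYP-D3(BJ)/def2-SVP moves the 4-cyanophenyl member's barrier by +0.4 kcal/mol and the 2-chlorophenyl member's by +0.3 kcal/mol; with its sign, as the 2-chlorophenyl member's barrier less the 4-cyanophenyl member's, the gap reads -4.6 kcal/mol and then -4.7 kcal/mol: a move of 0.1 kcal/mol.

Over 238 counted pairs, made of 183 reactions of this class, the median size of a barrier's move is 0.4 kcal/mol, that of a gap's move 0.2 kcal/mol; 1.0 kcal/mol or less is the move of eight gaps in ten; where the gap is called at B3LYP/def2-SVP, in 111 pairs, the order holds at B3LYP-D3(BJ)/def2-SVP in 90, turns in none and is too close to call in 21; this pair is one of those counted.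

For a further pair of this class, the gap at B3LYP-D3(BJ)/def2-SVP is estimated as the gap at B3LYP/def2-SVP, plus or minus 1.0 kcal/mol in eight cases of ten; a single barrier is another matter: its median move, 0.4 kcal/mol, is at least twice the gap's, 0.2 kcal/mol; how true either level is lies outside these numbers.

For this pair the gap's move is 0.1 kcal/mol: within the 1.0 kcal/mol that covers eight cases of ten; the pair's order holds: the 2-chlorophenyl member has the lower barrier at B3LYP/def2-SVP and at B3LYP-D3(BJ)/def2-SVP.

How often such an estimate holds was counted on some computed cases of the class; for further cases it may hold less often.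

With the geometries unchanged, a better level, ωB97M-V/def2-TZVP, gives barriers of 31.9 kcal/mol for the 4-cyanophenyl member and 27.0 kcal/mol for the 2-chlorophenyl member.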